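`N#C[C:3]([O:6][CH2:9][CH:2]=[CH2:8])=[S:4]>>N#C[C:3](=[O:6])[S:4][CH2:8][CH:2]=[CH2:9]`

`CC(C)[C:3]([O:6][CH2:9][CH:2]=[CH2:8])=[S:4]>>CC(C)[C:3](=[O:6])[S:4][CH2:8][CH:2]=[CH2:9]`

One class holds both reactions shown: taken from left to right as drawn, either one is a [3,3] rearrangement of an O-allylic thiono compound to the S-allylic thiolo compound, drawn as one step.

The one change between the two structures is the group on C3: the cyano member carries a cyano group there, the isopropyl member an isopropyl group. On the left-hand side of each reaction stands the thiono compound, with the allyl chain bonded to O6 through C9. On the right-hand side stands the thiolo compound, with the allyl chain bonded to S4 through C8. In both members, S4-C8 forms and O6-C9 breaks. C3-O6 rises to a double bond, and S4-C3 drops to a single bond. Within the chain, C9-C2 rises to a double bond, and C2-C8 drops to a single bond. On both sides the changed group sits on C3, an atom whose bonds change, and C3 is the atom bonded to both S4 and O6.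

Which member has the lower, that is the more negative, reaction energy is said only for differences above 1.0 kcal/mol; one definition serves both members: right-hand side less left-hand side, taken between the reactant and the product, each at its lowest located minimum; the same structures, those optimised at B3LYP-D3(BJ)/def2-SVP, are used at both levels; gas phase and electronic energy are common to the four reaction energies.

For the reaction energy at M06-2X/def2-TZVP the calculation returns -10.0 kcal/mol for the cyano member and -12.0 kcal/mol for the isopropyl member; the difference comes to 2.0 kcal/mol, and the lower value belongs to the isopropyl member.

Taken at ωB97M-V/def2-TZVP, the reaction energy is -11.5 kcal/mol in the cyano member's case and -13.7 kcal/mol in the isopropyl member's, so that the isopropyl member lies 2.2 kcal/mol lower.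

Subtracting the cyano member's reaction energy from the isopropyl member's gives the energy of a formal exchange: the isopropyl member's reaction forwards, the cyano member's backwards.

From M06-2X/def2-TZVP to ωB97M-V/def2-TZVP, -1.5 kcal/mol is the shift of the cyano member's reaction energy and -1.7 kcal/mol that of the isopropyl member's; with its sign, the difference is -2.0 kcal/mol before and -2.2 kcal/mol after the change, 0.2 kcal/mol apart.

For 155 counted pairs from 135 reactions of the class, 0.2 kcal/mol is the median size of a difference's change, 1.6 kcal/mol that of a reaction energy's shift; in eight pairs out of ten the change is 0.5 kcal/mol or less; of 78 pairs with a lower member at M06-2X/def2-TZVP, that member is still the lower at ωB97M-V/def2-TZVP in 63, the other one in none, and the call is too close in 15; the pairs counted for the class include this pair.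

Given a further pair from this class, the difference at M06-2X/def2-TZVP is kept as the estimate at ωB97M-V/def2-TZVP, with 0.5 kcal/mol either way covering eight cases out of ten; in 63 of the 78 ranked pairs the lower member stays the same; a difference changes by 0.2 kcal/mol in the median, a reaction energy on its own shifts by 1.6 kcal/mol: at least twice as much; agreement between the two settings is counted; the accuracy of either level is a separate matter.

The rule, applied to this pair, misses by 0.2 kcal/mol, within the 0.5 kcal/mol allowed; and the isopropyl member keeps the lower reaction energy from M06-2X/def2-TZVP to ωB97M-V/def2-TZVP.

How often such an estimate holds was counted on some computed cases of the class; for further cases it may hold less often.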